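`FC(F)[C:6]#[N+:5][S-:3].COC[CH:2]=[C:1](C)C`

Two bonds have to be made here, C6-C2 and S3-C1, in the reaction as drawn: `FC(F)[C:6]#[N+:5][S-:3].COC[CH:2]=[C:1](C)C>>COC[C@H:2]1[C:6](C(F)F)=[N:5][S:3][C:1]1(C)C`. The step drawn here, read from left to right, is a 1,3-dipolar cycloaddition of a nitrile sulfide to an alkene. Take nothing beyond that drawing on trust, and read it atom by atom. On the left, C6 carries the difluoromethyl group and is drawn triply bonded to N5, which has a formal positive charge; S3, joined to N5, has a formal negative charge. In the alkene, C2 carries the methoxymethyl group, C1 carries two methyl groups, and C2-C1 is drawn double. The drawing pairs C6 with C2 and S3 with C1. On the right, C6-N5 is drawn double and C2-C1 single. The ring of the product has five members. Read around it: C1, C2, C6, N5, S3, and back to C1.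

The drawing tells none of the rest: how far apart these atoms stand along the way, where the transition state lies, what it costs. Those are matters for the calculation, and each gets its own test. Before any bond is graded, the yardstick has to be named. Bond orders are Wiberg bond orders in the IAO basis. The energies need the same care. What follows is electronic energy at B3LYP-D3(BJ)/def2-SVP in the gas phase wherever nothing else is named, with each barrier counted from the complex of the two partners.

How far apart are C6 and C2, and S3 and C1, near the start of the stretch? At 2% of the stretch of the path in which the bonds change the electronic energy at B3LYP-D3(BJ)/def2-SVP in the gas phase is 5.6 kcal/mol above the complex of the two partners, with C6-C2 at 2.58 Å (bond order 0.06), S3-C1 at 3.23 Å (0.05).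

Where, then, does the transition state lie along that stretch? The transition state comes at 23% of the stretch of the path in which the bonds change. The calculation finds a barrier in electronic energy above the complex of the two partners at B3LYP-D3(BJ)/def2-SVP in the gas phase that comes to 8.3 kcal/mol. Beside it stands a barrier in electronic energy above the complex of the two partners at ωB97M-V/def2-TZVP//B3LYP-D3(BJ)/def2-SVP in the gas phase that comes to 11.0 kcal/mol.

How much of their change in bond order have the two forming bonds made at the transition state? The two forming bonds have made 23% of their change in bond order at the transition state, on average: by that measure (under 40% early, over 60% late) it is early; where it lies on the way, in per cent of the stretch, is another measure. The path runs in one stage.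

How long are C6-C2 and S3-C1 towards the close of the stretch, and what bond orders do they carry? At 97% of the stretch of the path in which the bonds change the electronic energy at B3LYP-D3(BJ)/def2-SVP in the gas phase is 33.5 kcal/mol below the complex of the two partners, with C6-C2 at 1.54 Å (bond order 0.97), S3-C1 at 2.19 Å (0.82). The point at 97% of that stretch is not the path's end: its energy stands 11.6 kcal/mol above the minimum at the product end of the path. The step has a reaction energy in electronic energy between the minima at the two ends of the path at B3LYP-D3(BJ)/def2-SVP in the gas phase that comes to -45.1 kcal/mol. On the same geometries the more reliable ωB97M-V/def2-TZVP gives this step a reaction energy of -56.2 kcal/mol.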